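`[H]/[N:6]=[CH:8]/[N:9](N)[C:1]#N`

The question is how far two kinds of calculation on one set of geometries differ on the barrier of the step below, where this step stands among its class, and what to allow for on a next step of that class. As drawn, N9 carries three groups, namely a cyano group through its carbon C1, an amino group and the carbon C8, and C8 bears one hydrogen and a double bond to N6, which itself bears one hydrogen: `[H]/[N:6]=[CH:8]/[N:9](N)[C:1]#N>>N#[C:1][NH:6]/[CH:8]=[N:9]/N`. A carbon-nitrogen bond forms, a carbon-nitrogen bond breaks, a carbon-nitrogen single bond becomes a double bond and a carbon-nitrogen double bond becomes a single bond: this pattern the step shares with the other members of its class, steps that start from one molecule, all from two public data sets, all recomputed alike. In the steps of one class the same bonds change and the same ones share an atom; the members have at most 9 non-hydrogen atoms.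

The reactant is one open-chain molecule and the product is an isomer of it, made of the same atoms. N6 and N9 are both bonded to C8, so the two nitrogens that share the cyano group in this step lie one atom apart. The new bond N6-C1 forms and N9-C1 breaks. In the same step C8-N6 drops to a single bond and N9-C8 rises to a double bond. At the saddle point the reacting atoms C1, N6, C8 and N9 form a ring of four atoms. What is new in the product is a cyano group on N6, beside that atom's hydrogen, and a double bond from C8 to N9, which now bears the amino group alone.

On geometries from B3LYP-D3(BJ)/def2-SVP throughout: electronic energies in the gas phase, with barriers from the minimum at the reactant end of the path. This step's barrier reads 43.6 kcal/mol at B3LYP/def2-SVP and 43.8 kcal/mol at B3LYP-D3(BJ)/def2-SVP, a move by +0.2 kcal/mol. In its class, 83 steps computed alike, the same change comes to 0.0 kcal/mol in the median and to between -0.8 kcal/mol and +0.7 kcal/mol in eight of ten: this step lies inside that span. The class's median move is small, 0.0 kcal/mol, so it is the allowance that counts; for a next step of this class computed alike, add the class's median to its barrier at B3LYP/def2-SVP and allow 0.8 kcal/mol either way for the barrier at B3LYP-D3(BJ)/def2-SVP: it held in eight of ten or more of these steps. Taken as it is, this step's barrier at B3LYP/def2-SVP misses the one at B3LYP-D3(BJ)/def2-SVP by 0.2 kcal/mol; the class's median added gives a sum of 43.6 kcal/mol, 0.2 kcal/mol away: within the allowance. This step is itself among the 83 steps counted.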